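How high is the climb when this chlorinated four-membered ring opens, and where along the way does the top come?

Let us start with what is drawn, and take it slowly: `O=[C:5]1[CH:8]=[C:6](c2cccnc2)[C@H:9]1Cl>>O=[C:5]=[CH:8]/[C:6](c1cccnc1)=[CH:9]/Cl`. On the left stands a ring of four carbons, C5, C8, C6 and C9. C5 carries the carbonyl oxygen. C9 sits next to it and carries the chlorine and one hydrogen. C6 carries the pyridyl group, and C8 carries only a hydrogen. So the oxygen and the chlorine stand on the two atoms joined by C5-C9, and the pyridyl group stands on the atom next to C9.

Now compare the right-hand side. The four-membered ring is gone, and the pyridine ring is untouched. C5-C9 breaks. C5-C8 rises to a double bond, which leaves C5 with two double bonds, one to oxygen and one to C8. C6-C9 rises to a double bond, and C8-C6 drops to a single bond. The chlorine stays on C9, and the pyridyl group stays on C6.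

As drawn, from left to right, this step is an electrocyclic ring opening of a cyclobutenone to a vinylketene.

Ahead of any number, hear how a forecaster reasoned from these drawings alone. The forecaster reasoned that opening a four-membered ring would drive the step. It expected the carbonyl to bring the barrier below that of a plain cyclobutene, because the oxygen should help the developing ketene. It thought the pyridyl group would add some stabilization to the transition state and to the ring-opened molecule alike. It guessed one figure for the barrier from these points.

The forecaster judged that the breaking bond would be stretched a good deal at the transition state. It thought the new pi bonds would be only partly formed there. It expected the two ends of the path to lie close in energy. The transition state should therefore sit about midway along the path. The forecaster pictured one concerted pericyclic event with no intermediate. The path should then run in one stage.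

With those expectations on the table, we turn to the calculation. What follows is electronic energy at B3LYP-D3(BJ)/def2-SVP in the gas phase wherever nothing else is named, with each barrier counted from the minimum at the reactant end of the path. By bond order is meant the Wiberg bond order in the IAO basis.

We walk along the path from the ring end, and one bond is enough to keep our eyes on: C5-C9, the link that closes the ring. Take a point on the climb and read the distance between C5 and C9 there. 25% into the stretch of the path in which the bonds change, the electronic energy at B3LYP-D3(BJ)/def2-SVP in the gas phase stands at 12.2 kcal/mol above the minimum at the reactant end of the path; C5-C9 is 1.70 Å long (bond order 0.81).

Where does the ring bond pass its midway mark?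

C5-C9 is half changed at 59% of the stretch of the path in which the bonds change.

Now go to the highest point of the climb and read the same bond again. 64% into the stretch of the path in which the bonds change, the electronic energy at B3LYP-D3(BJ)/def2-SVP in the gas phase stands at 23.2 kcal/mol above the minimum at the reactant end of the path; C5-C9 is 2.11 Å long (bond order 0.40).

At 64% of that stretch the path is not yet at its end: the energy there lies 21.1 kcal/mol above the minimum at the product end of the path. The calculation gives a reaction energy of 2.1 kcal/mol in electronic energy between the minima at the two ends of the path at B3LYP-D3(BJ)/def2-SVP in the gas phase.

Where on the path does the summit fall? The transition state comes at 64% of the stretch of the path in which the bonds change. The blind forecast that the transition state would be central holds: judged by how far the bond changes have come, the transition state is central.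

How high is the summit, then? The climb comes out as a 23.2 kcal/mol barrier in electronic energy above the minimum at the reactant end of the path at B3LYP-D3(BJ)/def2-SVP in the gas phase. Beside it stands a 26.0 kcal/mol barrier in electronic energy above the minimum at the reactant end of the path at ωB97M-V/def2-TZVP//B3LYP-D3(BJ)/def2-SVP in the gas phase. For the height itself, the blind forecast of 29.0 kcal/mol for the barrier in electronic energy above the minimum at the reactant end of the path at B3LYP-D3(BJ)/def2-SVP in the gas phase was 5.8 kcal/mol too high.

The blind forecast that the path would run in one stage holds: the path runs in one stage.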